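Start with the groups that sit on the reacting atoms. In `CC(C)C=[C:3]=[O:2]`, C3 is the central carbon of the ketene: it is double-bonded to O2 on one side and, on the other, to a carbon that carries one hydrogen and an isopropyl group. The isopropyl group therefore stands next to C3, one atom away. In `C[C:4](F)=[C:8]=O`, C8 is the central carbon, double-bonded to its own oxygen and to C4. C4 is the terminal carbon of that ketene, and it carries a methyl group and a fluorine directly.

What do the drawn structures ask of these atoms? The product holds a ring of four atoms. Its members are C3, O2, C8 and C4. C4-C3 forms and C8-O2 forms. C4-C8 drops to a single bond, and C3-O2 drops to a single bond. C3 keeps its double bond to the carbon with the isopropyl group, now outside the ring, and C8 keeps its own oxygen as a carbonyl group.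

The step drawn here, read from left to right, is a [2+2] cycloaddition of two ketenes to a 4-alkylidene beta-lactone (the diketene type).

Which atom should attack which? The forecaster reasoned that C4 would be the nucleophilic end, since the terminal carbon of a ketene should be electron rich. It reasoned that C3 would be the electrophilic site, with O2 carrying the developing negative charge. The forecaster thought that the methyl group would raise the nucleophilicity of C4. It thought that the fluorine would lower that nucleophilicity somewhat. From this the forecaster expected C4-C3 to form first. O2 would then swing onto C8 and close the ring.

What shape should the path take? The forecaster expected a path in two stages. The carbon-carbon bond should be largely made at the transition state, with the ring still open. The transition state was expected to be central between the complex and the lactone.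

How much should the climb cost? The forecaster argued that two ketenes must distort to approach in a crossed geometry, so that distortion should cost energy. It assumed that the alkyl group on the attacked ketene would raise the barrier slightly.

Now to the calculation, and first to what its figures mean. Unless something else is named, an energy here is an electronic energy at B3LYP-D3(BJ)/def2-SVP in the gas phase, and a barrier is counted from the complex of the two partners. By bond order is meant the Wiberg bond order in the IAO basis, by charge the IAO charge.

How do the atoms stand on the climb to the saddle point? The pairs to watch are C4 with C3 and C8 with O2. 24% into the stretch of the path in which the bonds change, the electronic energy at B3LYP-D3(BJ)/def2-SVP in the gas phase stands at 21.0 kcal/mol above the complex of the two partners; C4-C3 is 2.10 Å long (bond order 0.29), C8-O2 is 2.28 Å long (0.13).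

Where does the transition state lie? The transition state lies at 29% of the stretch of the path in which the bonds change. Concerning its place on the path, the blind forecast that the transition state would be central does not hold: judged by how far the bond changes have come, the transition state is early.

How high is the saddle point? The calculation arrives at a barrier of 21.5 kcal/mol in electronic energy above the complex of the two partners at B3LYP-D3(BJ)/def2-SVP in the gas phase. A second level gives a barrier of 21.8 kcal/mol in electronic energy above the complex of the two partners at ωB97M-V/def2-TZVP//B3LYP-D3(BJ)/def2-SVP in the gas phase. On the height of the climb, the blind forecast of 28.0 kcal/mol for the barrier in electronic energy above the complex of the two partners at B3LYP-D3(BJ)/def2-SVP in the gas phase lies 6.5 kcal/mol over the calculated value.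

Do the two new bonds change together or one after the other? C4-C3 is further along than C8-O2 at the transition state. C4-C3 is half changed at 35% of the stretch of the path in which the bonds change. C8-O2 is half changed at 56% of that stretch. Since C4-C3 is half changed only after the transition state, it is less fully made at the saddle point than the forecaster expected. As to the sequence, the blind forecast that C4-C3 would change before C8-O2 along the path holds: along the path C4-C3 changes before C8-O2. The forecast that the path would run in two stages does not hold: the path runs in one stage.

What do the two bonds look like on the other side of the saddle point? The same pairs of atoms are the ones to read. 76% into the stretch of the path in which the bonds change, the electronic energy at B3LYP-D3(BJ)/def2-SVP in the gas phase stands at 11.0 kcal/mol below the complex of the two partners; C4-C3 is 1.56 Å long (bond order 0.89), C8-O2 is 1.54 Å long (0.79). At 76% of that stretch the path is not yet at its end: the energy there lies 23.3 kcal/mol above the minimum at the product end of the path. The calculation puts the whole step at a reaction energy of -34.3 kcal/mol in electronic energy between the minima at the two ends of the path at B3LYP-D3(BJ)/def2-SVP in the gas phase.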